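`O=C1CC[N+:3](=[CH2:1])[N-:4]1.C[C:6](C)=[N:8]CC#N`

The bonds I have to make are C1-C6 and N4-N8, in this step: `O=C1CC[N+:3](=[CH2:1])[N-:4]1.C[C:6](C)=[N:8]CC#N>>C[C:6]1(C)[CH2:1][N:3]2CCC(=O)[N:4]2[N:8]1CC#N`. C1-N3 drops to a single bond. C6-N8 drops to a single bond. C1 is the methylene carbon of `[CH2:1]=[N+:3]1CCC(=O)[N-:4]1`, N4 is its ring nitrogen with the negative charge, and N3 between them carries the positive charge. C6 and N8 are the two ends of the carbon-nitrogen double bond in `C[C:6](C)=[N:8]CC#N`, with two methyl groups on C6 and the cyanomethyl group on N8. The product `CC1(C)CN2CCC(=O)N2N1CC#N` has two five-membered rings sharing an edge.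

The step drawn here, read from left to right, is a 1,3-dipolar cycloaddition of an azomethine imine to an imine. This way round is one of two ways in which these two partners could add; calculation alone does not settle which way such partners take in an experiment.

The transition state I take is the exo one. How high is it? In which kind of energy do I count, and from what zero? I fix a convention before I quote anything. Energies are given in electronic energy at ωB97M-V/def2-TZVP//B3LYP-D3(BJ)/def2-SVP in the gas phase and a barrier is counted from the separated molecules, unless something else is named. The calculation gives a barrier of 19.1 kcal/mol at ωB97M-V/def2-TZVP//B3LYP-D3(BJ)/def2-SVP in the gas phase, in electronic energy, above the separated molecules.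

Now I walk through the kinds of energy, one at a time. Zero-point energy comes in, and I have a barrier of 21.0 kcal/mol at ωB97M-V/def2-TZVP//B3LYP-D3(BJ)/def2-SVP in the gas phase, in electronic energy with zero-point energy, above the separated molecules. Enthalpy is next, with a barrier of 20.1 kcal/mol at ωB97M-V/def2-TZVP//B3LYP-D3(BJ)/def2-SVP in the gas phase, in enthalpy, above the separated molecules. Then I move on to a barrier of 35.6 kcal/mol at ωB97M-V/def2-TZVP//B3LYP-D3(BJ)/def2-SVP in the gas phase, in free energy (harmonic, 1 atm), above the separated molecules.

Next I change how the soft vibrations are handled. In the treatment of low modes after Grimme, each vibration's entropy lies between that of a harmonic oscillator and that of a free rotor, the softer vibration sitting closer to the rotor, while zero-point energy and enthalpy stay harmonic. That treatment brings me to a barrier of 35.6 kcal/mol at ωB97M-V/def2-TZVP//B3LYP-D3(BJ)/def2-SVP in the gas phase, in free energy (low modes after Grimme, 1 atm), above the separated molecules.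

The standard state remains. With harmonic vibrations I note a barrier of 33.7 kcal/mol at ωB97M-V/def2-TZVP//B3LYP-D3(BJ)/def2-SVP in the gas phase, in free energy (harmonic, 1 M), above the separated molecules. With the low modes after Grimme I note a barrier of 33.7 kcal/mol at ωB97M-V/def2-TZVP//B3LYP-D3(BJ)/def2-SVP in the gas phase, in free energy (low modes after Grimme, 1 M), above the separated molecules.

Now the other zero. The two partners also form a complex, and that minimum is a starting point of its own. I start again with a barrier of 29.7 kcal/mol at ωB97M-V/def2-TZVP//B3LYP-D3(BJ)/def2-SVP in the gas phase, in electronic energy, above the complex of the two partners. Then I take a barrier of 32.4 kcal/mol at ωB97M-V/def2-TZVP//B3LYP-D3(BJ)/def2-SVP in the gas phase, in free energy (low modes after Grimme, 1 M), above the complex of the two partners.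

How far apart do the two zeros lie? Counted from the complex of the two partners the barrier in electronic energy at B3LYP-D3(BJ)/def2-SVP in the gas phase is 12.7 kcal/mol higher than counted from the separated molecules. Keep basis-set superposition in mind: with a double-zeta basis, partners that sit close use each other's basis functions, so the complex and the saddle point both come out a few kcal/mol too low relative to the separated molecules.

Where does the step lead? The path shows a -2.1 kcal/mol reaction energy at B3LYP-D3(BJ)/def2-SVP in the gas phase, in electronic energy, between the minima at the two ends of the path. The step has a -5.2 kcal/mol reaction energy at ωB97M-V/def2-TZVP//B3LYP-D3(BJ)/def2-SVP in the gas phase, in electronic energy, between the minima at the two ends of the path.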